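I start with what is drawn. The reactant `CS(=O)(=O)[c:7]1[cH:11][cH:4][c:9]([O:13][CH2:1][CH:10]=[CH2:2])[cH:3][cH:5]1` is a benzene ring with two substituents. C9 carries the ether oxygen O13, and O13 carries an allyl chain that runs C1, C10, C2. Across the ring, C7 carries the methylsulfonyl group. C4 sits next to C9 and bears only a hydrogen. The chain itself has no substituents.

Now the bond changes. O13-C1 breaks. C4-C2 forms. C9-O13 rises to a double bond, and C1-C10 rises to a double bond. C10-C2 drops to a single bond. The product is `CS(=O)(=O)[C:7]1=[CH:11][C@H:4]([CH2:2][CH:10]=[CH2:1])[C:9](=[O:13])[CH:3]=[CH:5]1`, a ketone at C9 with a tetrahedral C4 that holds the allyl group. At the transition state six atoms, O13, C9, C4, C2, C10 and C1, form a ring, and its shape is a chair.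

What would one say without numbers? The forecaster reasoned that the main cost should come from interrupting the ring's pi system at C4 while the new carbon-carbon bond would be only partly made. The forecaster thought that the plain allyl chain would offer no help to the reacting carbons. It reasoned that the sulfone should pull density from O13 and make the bond breaking somewhat harder, and that this effect should stay small. The forecaster judged that the chair would be the easy arrangement. For the reaction energy, the forecaster argued that a strong carbonyl and a new sigma bond would not repay the ring's lost stabilisation, so the step should cost energy.

I need a convention before any energy: energies are given in electronic energy at ωB97M-V/def2-TZVP//B3LYP-D3(BJ)/def2-SVP in the gas phase, unless something else is named, and a barrier is counted from the reactant at its lowest located minimum. For the saddle point the calculation finds a 40.7 kcal/mol barrier in electronic energy above the reactant at its lowest located minimum at ωB97M-V/def2-TZVP//B3LYP-D3(BJ)/def2-SVP in the gas phase. On the height of the climb, the blind forecast of 34.0 kcal/mol for the barrier in electronic energy above the reactant at its lowest located minimum at ωB97M-V/def2-TZVP//B3LYP-D3(BJ)/def2-SVP in the gas phase lies 6.7 kcal/mol under the calculated value. The blind forecast of 9.0 kcal/mol for the reaction energy in electronic energy between the separate, relaxed molecules of the two sides at ωB97M-V/def2-TZVP//B3LYP-D3(BJ)/def2-SVP in the gas phase lies 1.7 kcal/mol under the calculated value and counts as a hit.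

Now I walk through the kinds of energy. Zero-point energy is the vibrational energy that a molecule keeps even in its lowest vibrational state. With that term added, going from electronic energy to electronic energy with zero-point energy at B3LYP-D3(BJ)/def2-SVP in the gas phase lowers the barrier, counted from the reactant at its lowest located minimum, by 1.5 kcal/mol. Next, the thermal step: going from electronic energy to enthalpy at B3LYP-D3(BJ)/def2-SVP in the gas phase lowers the barrier, counted from the reactant at its lowest located minimum, by 1.9 kcal/mol. Then the free energy, where I get a 40.1 kcal/mol barrier in free energy (harmonic, 1 atm) above the reactant at its lowest located minimum at ωB97M-V/def2-TZVP//B3LYP-D3(BJ)/def2-SVP in the gas phase. With the low modes handled differently, going from electronic energy to free energy (low modes after Grimme, 1 atm) at B3LYP-D3(BJ)/def2-SVP in the gas phase moves the barrier, counted from the reactant at its lowest located minimum, by 1.0 kcal/mol, which counts as about the same. Changing the standard state leaves me with a 39.7 kcal/mol barrier in free energy (low modes after Grimme, 1 M) above the reactant at its lowest located minimum at ωB97M-V/def2-TZVP//B3LYP-D3(BJ)/def2-SVP in the gas phase.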